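`CC(C)[C:4]1=[C:2](Cl)[CH2:6][C:5](=[O:7])[CH2:8]1`

Start with what sits on the atoms that change. In the reactant, C4 carries an isopropyl group and C2 carries a chlorine, and these two carbons share the ring's double bond. C5 is the ketone carbon, with O7 on it, and its two neighbours in the ring are the methylene carbons C6 and C8. C6 is bonded to C2, and C8 is bonded to C4. The ring as drawn has five atoms: C2, C4, C8, C5 and C6. The whole step is `CC(C)[C:4]1=[C:2](Cl)[CH2:6][C:5](=[O:7])[CH2:8]1>>CC(C)[C:4]([C:2](Cl)=[CH2:6])=[CH2:8].[C-:5]#[O+:7]`. The step drawn here, read from left to right, is a cheletropic loss of carbon monoxide from a cyclic ketone to a diene.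

Now the bonds, as drawn. Two bonds break, C6-C5 and C8-C5, and these are the two ring bonds at the ketone carbon. C5 leaves the ring with O7 as carbon monoxide. C5-O7 is a double bond in the ketone and is drawn as a triple bond in carbon monoxide, with a formal negative charge on C5 and a formal positive charge on O7. C6-C2 rises to a double bond, C4-C8 rises to a double bond, and C2-C4 drops to a single bond. What remains is an open chain, a diene with methylene ends at C6 and C8, the chlorine on C2 and the isopropyl group on C4. No hydrogen moves: C6 and C8 each carry two hydrogens on both sides of the arrow. The carbons count up as eight in the reactant, seven in the diene and one in carbon monoxide. Counted from the reactant at its lowest located minimum: electronic energies, gas phase, geometries from B3LYP-D3(BJ)/def2-SVP throughout. This step's barrier reads 55.5 kcal/mol at B3LYP-D3(BJ)/def2-SVP and 58.3 kcal/mol at ωB97M-V/def2-TZVP, a move by +2.8 kcal/mol. For that change the class's median is +2.5 kcal/mol over 378 steps computed alike; eight of ten lie between +1.2 kcal/mol and +3.4 kcal/mol; this step lies inside that span. What to allow for on a next step of this class computed alike: 1.3 kcal/mol around the barrier at B3LYP-D3(BJ)/def2-SVP with the class's median added, as in eight of ten or more of these steps. This step's own sum, 58.0 kcal/mol, misses its barrier at ωB97M-V/def2-TZVP by 0.3 kcal/mol: within the allowance.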